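Which bonds have to be made and broken in `N#Cc1cccc(-[n:5]2[n:3][n:7][c:4](C(F)(F)F)[n:8]2)c1>>N#Cc1cccc([N-:5][N+:8]#[C:4]C(F)(F)F)c1.[N:3]#[N:7]`, and what does each side look like?

C4-N7 and N5-N3 are the two bonds that break, and the drawing holds no new bond between atoms that were apart on the left. The step drawn here, read from left to right, is a loss of dinitrogen from a 2-substituted tetrazole to a nitrile imine.

Let us take the molecules one at a time, beginning on the left. That side is a single molecule, built on a five-membered ring of four nitrogens and one carbon. Going round it, N5 is bonded to N3, N3 to N7, N7 to C4, C4 to N8, and N8 back to N5. N5 carries a phenyl ring, and that phenyl ring has a cyano group meta to N5. C4, the one carbon of the ring, carries a trifluoromethyl group.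

The right side holds two molecules. The one with the phenyl ring is an open chain running from N5 through N8 to C4, with the phenyl ring on N5 and the trifluoromethyl group on C4. In that chain N5 bears a formal negative charge and N8 a formal positive charge, on neighbouring atoms, and the molecule as a whole is neutral. C4-N8 is drawn there as a triple bond. The other molecule consists of N3 and N7 alone, and N3-N7 is drawn as a triple bond.

Electronic energies in the gas phase are used throughout; a reaction energy is the difference between the separate, relaxed molecules of the two sides; both levels are run on one set of geometries, from B3LYP-D3(BJ)/def2-SVP. From B3LYP/def2-SVP to B3LYP-D3(BJ)/def2-SVP this step's reaction energy goes from 16.9 kcal/mol to 20.4 kcal/mol; the shift is +3.5 kcal/mol. In this class, with 274 steps counted, the median shift is +3.6 kcal/mol, with eight of ten between +2.9 kcal/mol and +4.3 kcal/mol; this step is among those counted and lies inside that span. Given a further step of the class, its reaction energy at B3LYP/def2-SVP plus 3.6 kcal/mol stands for the one at B3LYP-D3(BJ)/def2-SVP, with a margin of 0.7 kcal/mol, that span's farthest reach from its median; the margin is on the shift between the two levels alone, not on how accurate either level is. This step by the rule: 16.9 kcal/mol plus 3.6 kcal/mol comes to 20.5 kcal/mol, against 20.4 kcal/mol at B3LYP-D3(BJ)/def2-SVP, 0.1 kcal/mol away, inside the margin.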